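Reading `CCOC(=O)[CH2:8][C:2](=[O:3])[N-:1][N+:4](C)(C)C>>CCOC(=O)[CH2:8][N:1]=[C:2]=[O:3].C[N:4](C)C` from left to right, C8-N1 forms, C8-C2 breaks and N1-N4 breaks. C8, the methylene carbon that carries the ester group, leaves C2 and ends on N1. N4 departs with its three methyl groups as `C[N:4](C)C`, and the formal charges on N1 and N4 are gone from the products. C2-N1 rises to a double bond, and C2 ends between N1 and O3 in `CCOC(=O)CN=C=O`.

The step drawn here, read from left to right, is a Curtius-type rearrangement of an N-acyl aminimide, the carbon group passing from the acyl carbon to nitrogen as the tertiary amine leaves.

Three things stay open. How high is the saddle point of this step? How does that height read in the other kinds of energy? And what do other levels give on the same structures?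

The height comes first, and it needs a convention: here the level is ωB97M-V/def2-TZVP//B3LYP-D3(BJ)/def2-SVP in the gas phase, energies are told in electronic energy and a barrier is measured from the reactant at its lowest located minimum, save where something else is named. The calculation finds for this step a 40.3 kcal/mol barrier above the reactant at its lowest located minimum, in electronic energy at ωB97M-V/def2-TZVP//B3LYP-D3(BJ)/def2-SVP in the gas phase.

What does each further term do to that figure? Zero-point energy is the energy of vibration that a molecule keeps even in its lowest vibrational state. With this term, the step stands at a 36.3 kcal/mol barrier above the reactant at its lowest located minimum, in electronic energy with zero-point energy at ωB97M-V/def2-TZVP//B3LYP-D3(BJ)/def2-SVP in the gas phase. The barrier, counted from the reactant at its lowest located minimum, falls by 4.0 kcal/mol when electronic energy with zero-point energy takes the place of electronic energy at B3LYP-D3(BJ)/def2-SVP in the gas phase.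

Enthalpy is the next kind, and the step has a 37.3 kcal/mol barrier above the reactant at its lowest located minimum, in enthalpy at ωB97M-V/def2-TZVP//B3LYP-D3(BJ)/def2-SVP in the gas phase. The barrier, counted from the reactant at its lowest located minimum, falls by 3.0 kcal/mol when enthalpy takes the place of electronic energy at B3LYP-D3(BJ)/def2-SVP in the gas phase.

Free energy comes after that. In the harmonic treatment the step shows a 34.7 kcal/mol barrier above the reactant at its lowest located minimum, in free energy (harmonic, 1 atm) at ωB97M-V/def2-TZVP//B3LYP-D3(BJ)/def2-SVP in the gas phase, and at the other standard state a 34.7 kcal/mol barrier above the reactant at its lowest located minimum, in free energy (harmonic, 1 M) at ωB97M-V/def2-TZVP//B3LYP-D3(BJ)/def2-SVP in the gas phase. The barrier, counted from the reactant at its lowest located minimum, falls by 5.6 kcal/mol when free energy (harmonic, 1 atm) takes the place of electronic energy at B3LYP-D3(BJ)/def2-SVP in the gas phase.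

The treatment of the low modes is the remaining change of kind. Here the step shows a 35.1 kcal/mol barrier above the reactant at its lowest located minimum, in free energy (low modes after Grimme, 1 atm) at ωB97M-V/def2-TZVP//B3LYP-D3(BJ)/def2-SVP in the gas phase, and at the other standard state a 35.1 kcal/mol barrier above the reactant at its lowest located minimum, in free energy (low modes after Grimme, 1 M) at ωB97M-V/def2-TZVP//B3LYP-D3(BJ)/def2-SVP in the gas phase. The barrier, counted from the reactant at its lowest located minimum, falls by 5.2 kcal/mol when free energy (low modes after Grimme, 1 atm) takes the place of electronic energy at B3LYP-D3(BJ)/def2-SVP in the gas phase.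

What do the other levels make of the same structures? Level after level on the same structures (the saddle point and the minima on both sides, from B3LYP-D3(BJ)/def2-SVP), the barrier in electronic energy above the reactant at its lowest located minimum in the gas phase reads 35.0 kcal/mol at B3LYP-D3(BJ)/def2-SVP, 32.3 kcal/mol at B3LYP/6-31G(d), 33.4 kcal/mol at B3LYP-D3(BJ)/6-31G(d), 40.3 kcal/mol at PBE0-D3(BJ)/def2-SVP and 40.3 kcal/mol at ωB97M-V/def2-TZVP.

Each level can also be set against the one that made the geometries. Set against B3LYP-D3(BJ)/def2-SVP, B3LYP/6-31G(d)//B3LYP-D3(BJ)/def2-SVP lowers the barrier, counted from the reactant at its lowest located minimum, by 2.7 kcal/mol; both barriers are in electronic energy in the gas phase. Then, set against B3LYP-D3(BJ)/def2-SVP, B3LYP-D3(BJ)/6-31G(d)//B3LYP-D3(BJ)/def2-SVP lowers the barrier, counted from the reactant at its lowest located minimum, by 1.6 kcal/mol; both barriers are in electronic energy in the gas phase. And set against B3LYP-D3(BJ)/def2-SVP, PBE0-D3(BJ)/def2-SVP//B3LYP-D3(BJ)/def2-SVP raises the barrier, counted from the reactant at its lowest located minimum, by 5.3 kcal/mol; both barriers are in electronic energy in the gas phase.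

Where does the step lead? The step shows a reaction energy of -26.2 kcal/mol between the minima at the two ends of the path, in electronic energy at B3LYP-D3(BJ)/def2-SVP in the gas phase. It has a reaction energy of -21.0 kcal/mol between the minima at the two ends of the path, in electronic energy at ωB97M-V/def2-TZVP//B3LYP-D3(BJ)/def2-SVP in the gas phase.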